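What does "the barrier" of this step mean, when one saddle point seems to come with several numbers?

Start with the bonds in `FC(F)[c:7]1nc[cH:8][n:1][n:4]1.O=[N+]([O-])c1cccc([C:5]#[CH:9])c1>>O=[N+]([O-])c1cccc(-[c:5]2[cH:8]cn[c:7](C(F)F)[cH:9]2)c1.[N:1]#[N:4]`: C7-C9 and C8-C5 form, and C7-N4 and N1-C8 break. The left partner is a six-membered ring with three nitrogen atoms. In that ring N1 and N4 are neighbours, C7 carries the difluoromethyl group and C8 carries a hydrogen. The other partner is an alkyne: C5 bears the nitrophenyl ring and C9 bears a hydrogen. On the right of the arrow, N1 and N4 make up dinitrogen, and C5, C7, C8 and C9 stand in one new ring.

Two questions are open. How high is the saddle point, and from which starting point do we count? And what happens to that height when the same structures are treated at another level of theory?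

The step drawn here, read from left to right, is a Diels-Alder reaction of a triazine or pyridazine with an alkyne in which dinitrogen leaves in the same kinetic step. From the saddle point the path followed at this level leads down to the aromatic ring and dinitrogen and passes the bicyclic adduct's geometry without stopping at a minimum.

Now for a height, and a convention to go with it: unless something else is named, barriers are counted from the separated molecules and given in electronic energy, in the gas phase, at ωB97M-V/def2-TZVP//B3LYP-D3(BJ)/def2-SVP. Here the calculation finds a barrier of 21.8 kcal/mol in electronic energy above the separated molecules at ωB97M-V/def2-TZVP//B3LYP-D3(BJ)/def2-SVP in the gas phase.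

That count begins with the two molecules apart. The path itself begins somewhere else: at its reactant end the two partners form a complex, a minimum of its own. From that minimum the saddle point carries a barrier of 25.9 kcal/mol in electronic energy above the complex of the two partners at ωB97M-V/def2-TZVP//B3LYP-D3(BJ)/def2-SVP in the gas phase. How far apart do the two zeros lie at the level of the geometry? Counted from the complex of the two partners the barrier in electronic energy at B3LYP-D3(BJ)/def2-SVP in the gas phase is 7.3 kcal/mol higher than counted from the separated molecules. One caution: in a basis of this size each partner borrows the other's basis functions once the two are close, which lowers the complex and the transition state by a few kcal/mol against the separated molecules (basis-set superposition).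

Now keep the geometries and change only the method behind the energy. In the calculation, one set of structures, the saddle point and the minima on both sides as optimised at B3LYP-D3(BJ)/def2-SVP, gives a barrier in electronic energy above the separated molecules in the gas phase of 17.2 kcal/mol at B3LYP-D3(BJ)/def2-SVP, 25.3 kcal/mol at B3LYP/6-31G(d), 22.2 kcal/mol at M06-2X/def2-TZVP and 21.8 kcal/mol at ωB97M-V/def2-TZVP. How large is each change? In electronic energy in the gas phase, the change from B3LYP-D3(BJ)/def2-SVP to B3LYP/6-31G(d)//B3LYP-D3(BJ)/def2-SVP raises the barrier, counted from the separated molecules, by 8.1 kcal/mol. In the same way, in electronic energy in the gas phase, the change from B3LYP-D3(BJ)/def2-SVP to M06-2X/def2-TZVP//B3LYP-D3(BJ)/def2-SVP raises the barrier, counted from the separated molecules, by 5.0 kcal/mol.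

Where does the step lead? It ends with a -97.7 kcal/mol reaction energy in electronic energy between the minima at the two ends of the path at B3LYP-D3(BJ)/def2-SVP in the gas phase. The path also has a -102.2 kcal/mol reaction energy in electronic energy between the minima at the two ends of the path at ωB97M-V/def2-TZVP//B3LYP-D3(BJ)/def2-SVP in the gas phase.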